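What has to happen in `C[O:6][CH2:9][C@H:4](C)[O:8]O>>C[O:6][C@H:4](C)[CH2:9][O:8]O`, and how high is the barrier of that step?

Start with the bonds: C4-O6 and C9-O8 form, while C4-O8 and C9-O6 break. Two carbon-oxygen bonds form and two carbon-oxygen bonds break: this pattern the step shares with the other members of its class, steps that start from one molecule, all from two public data sets, all recomputed at one level. The class takes in which changing bonds share an atom and leaves out all else in a structure; in size the members go up to 9 non-hydrogen atoms.

Now read the reactant slowly, from its ether end. It is one open-chain molecule, at once a methyl ether and a hydroperoxide. A methyl group sits on O6, and O6 is joined to C9, a methylene carbon. C9 is bonded to C4, which carries one hydrogen, a methyl group and O8. O8 is joined to a further oxygen, and that oxygen ends in a hydrogen. Every bond in the reactant is a single bond, and no atom bears a formal charge. At the saddle point the reacting atoms C4, O6, C9 and O8 form a ring of four atoms. What is new in the product: C4 bears the methoxy group through O6, along with its hydrogen and methyl group, and C9, a methylene carbon as before, bears the hydroperoxy group through O8. The product is an isomer of the reactant, again one molecule.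

The two barriers are taken from the minimum at the reactant end of the path; one level serves throughout, B3LYP-D3(BJ)/def2-SVP in the gas phase, for geometries and harmonic frequencies too; in this class one molecule passes through the saddle point. The energy that vibrations keep at absolute zero, the zero-point energy, differs between starting point and saddle point: that difference is added to the electronic barrier. A correction of -3.4 kcal/mol leads from this step's barrier of 80.2 kcal/mol in electronic energy to 76.8 kcal/mol with zero-point energy. The class is counted over 127 steps: their median correction is -3.4 kcal/mol, and four in five of them fall between -4.2 kcal/mol and -2.8 kcal/mol; the step told here lies inside that range. Taking 3.4 kcal/mol off the electronic barrier of each of these steps gave the one with zero-point energy to within 0.8 kcal/mol in at least four cases in five: the margin to keep. On this step the rule predicts 76.8 kcal/mol, the calculation finds 76.8 kcal/mol, 0.0 kcal/mol away, inside the margin.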